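Look at the left-hand structure in `C1CC1[C@@H:3]1[CH:2]=[CH:5][CH2:7]1>>C1CC1/[CH:3]=[CH:2]/[CH:5]=[CH2:7]` and start with the groups: a cyclopropyl group sits on C3, and C3 also carries one hydrogen and is a stereocentre as drawn.

The step drawn here, read from left to right, is an electrocyclic ring opening of a cyclobutene.

What is the reactant, then? It is a four-membered ring of the carbons C3, C2, C5 and C7, with one double bond, C2-C5. Which atoms stand next to that double bond? C3 stands on one side and C7 on the other, and these two are also joined to each other, closing the ring. C2 and C5 each carry one hydrogen. C7 is a methylene carbon with two hydrogens. The two saturated ring carbons therefore differ: one bears the cyclopropyl group, the other bears only hydrogen. The three-membered ring hangs outside the four-membered ring, and none of its bonds changes in this step.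

Which bond goes? C3-C7 breaks, and that single bond between the two saturated carbons is the one bond lost outright. Does any new pair of atoms become bonded? No: the other three changes sit on bonds already present. C3-C2 rises to a double bond. C5-C7 rises to a double bond. C2-C5 drops to a single bond.

What is new on the right? The four-membered ring has opened to a diene chain. C3 now bears the cyclopropyl group and one hydrogen on a double bond drawn trans, and C7 is a methylene end.

The geometries come from B3LYP-D3(BJ)/def2-SVP; the barriers, electronic energies in the gas phase, count from the reactant at its lowest located minimum.

At M06-2X/def2-TZVP this step's barrier is 33.0 kcal/mol, at ωB97M-V/def2-TZVP 33.6 kcal/mol: a move by +0.6 kcal/mol.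

Eight of ten of the 208 steps of its class computed alike show a move between 0.0 kcal/mol and +0.9 kcal/mol, with a median of +0.3 kcal/mol: this step lies inside that span.

A small median move, +0.3 kcal/mol: on a next step of this class computed alike allow for 0.6 kcal/mol around the barrier at M06-2X/def2-TZVP with the median added: so near the sum came to the barrier at ωB97M-V/def2-TZVP in eight of ten or more of these steps.

This step's own sum, 33.3 kcal/mol, misses its barrier at ωB97M-V/def2-TZVP by 0.3 kcal/mol: within the allowance.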